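What can be trusted before any energy is known? Only the drawing. In the bromo member the ring `Br[c:2]1[n:4][n:10][cH:7][n:9][n:8]1` meets the alkyne `CO[C:1]#[CH:3]`, and the whole reaction is drawn as `Br[c:2]1[n:4][n:10][cH:7][n:9][n:8]1.CO[C:1]#[CH:3]>>CO[C:1]1=[CH:3][C@@H:7]2[N:10]=[N:4][C@@:2]1(Br)[N:8]=[N:9]2`. Two bonds form, C2-C1 and C7-C3. The bromine sits on C2, an atom that gains a bond, and the methoxy group sits on C1, the atom at the other end of that new bond. The second member, `CC(C)(C)[c:2]1[n:4][n:10][cH:7][n:9][n:8]1`, carries a tert-butyl group on C2 in place of the bromine, and the alkyne stays the same. The one change stands directly on a reacting atom.

What should that change do? The forecaster reasoned that the bromine would lower the accepting orbital of the ring and strengthen its interaction with the filled orbital of the alkyne. The forecaster reasoned that the tert-butyl group would raise that orbital and hinder the approach of the alkyne at C2. The forecaster expected both effects to point the same way, with the lower barrier in the bromo member. The forecaster guessed the width of the gap between the two barriers too.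

The setting, unless another is named: electronic energy, ωB97M-V/def2-TZVP//B3LYP-D3(BJ)/def2-SVP, the gas phase, with a barrier measured from the separated molecules. On the direction, the blind forecast that the bromo member would have the lower barrier holds: the barrier in electronic energy above the separated molecules at ωB97M-V/def2-TZVP//B3LYP-D3(BJ)/def2-SVP in the gas phase for the bromo member, 16.0 kcal/mol, is lower than that for the tert-butyl member, 19.5 kcal/mol. How wide is the gap? The barrier in electronic energy above the separated molecules at ωB97M-V/def2-TZVP//B3LYP-D3(BJ)/def2-SVP in the gas phase of the tert-butyl member lies 3.5 kcal/mol above that of the bromo member. The blind forecast of 4.0 kcal/mol for the gap by which the bromo member would lie below the other, both barriers taken in electronic energy above the separated molecules at ωB97M-V/def2-TZVP//B3LYP-D3(BJ)/def2-SVP in the gas phase, came out 0.5 kcal/mol too large, which counts as a hit.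

The next thing to know is how far each bond has come at the transition state. Bond orders are Wiberg bond orders in the IAO basis and charges are IAO charges, at B3LYP-D3(BJ)/def2-SVP. Which bond should be examined? The group stands on C2, and C2-C1 is the bond that atom gains. The share of its change in bond order that C2-C1 has made at the transition state of the bromo member, 14%, is smaller than that at the transition state of the tert-butyl member, 24%. How does C7-C3, at the other end of the alkyne, compare? The share of its change in bond order that C7-C3 has made at the transition state of the bromo member, 44%, is larger than that at the transition state of the tert-butyl member, 34%. Inside the bromo member, C7-C3 is further along than C2-C1 at the transition state of the bromo member. On the position along the path, the transition state is early in both members.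

Where does the step end? The reaction energy in electronic energy between the separate, relaxed molecules of the two sides at ωB97M-V/def2-TZVP//B3LYP-D3(BJ)/def2-SVP in the gas phase for the bromo member, -48.1 kcal/mol, and that for the tert-butyl member, -48.1 kcal/mol, are about the same. And the barriers at the level of the geometries? The barrier in electronic energy above the separated molecules at B3LYP-D3(BJ)/def2-SVP in the gas phase for the tert-butyl member, 14.7 kcal/mol, is higher than that for the bromo member, 9.7 kcal/mol.

Which charges at the transition state differ? The two members are about the same in the charge on C7 and the charge on C3, all at the transition state. That leaves C2 and C1, the pair joined by the new bond. The charge on C2 at the transition state of the bromo member, 0.06 e, is more negative than that at the transition state of the tert-butyl member, 0.18 e. The charge on C1 at the transition state of the bromo member, 0.23 e, is more positive than that at the transition state of the tert-butyl member, 0.17 e.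

Does the charge on C1 at the transition state go along with the barrier here?

In this pair the lower barrier in electronic energy above the separated molecules at ωB97M-V/def2-TZVP//B3LYP-D3(BJ)/def2-SVP in the gas phase goes with the more positive charge on C1 at the transition state.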